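`c1coc([C:3](=[O:6])[SiH3:8])n1>>c1coc([C:3][O:6][SiH3:8])n1`

`COC(OC)[C:3](=[O:6])[SiH3:8]>>COC(OC)[C:3][O:6][SiH3:8]`

Each of the two reactions drawn here, read from left to right, is a 1,2-shift of silicon from carbon to oxygen in an acylsilane.

What stays the same in both reactions is the reacting core: C3 carries a double bond to O6 and a single bond to Si8, and Si8 bears three hydrogens. In each reaction the Si8-O6 bond forms, the Si8-C3 bond breaks, and the C3-O6 bond drops to a single bond. In the oxazol-2-yl member, C3 is joined to an oxazole, a five-membered ring of three carbons, one nitrogen and one oxygen, through the ring carbon that stands between the nitrogen and the oxygen. In the dimethoxymethyl member, C3 is joined to a saturated carbon bearing one hydrogen and two methoxy groups. This group is what changes from one member to the other, and it sits directly on C3, an atom of the bond that breaks. Each product is a siloxycarbene: C3 keeps two bonds, one to O6 and one to the group, and O6 links C3 to Si8.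

A gap is called only where it is larger than 1.0 kcal/mol; no structure is optimised anew for the other kind of energy: geometries and harmonic frequencies are those of B3LYP-D3(BJ)/def2-SVP; the level and the medium stay the same throughout: B3LYP-D3(BJ)/def2-SVP, in the gas phase; either member's barrier starts from the reactant at its lowest located minimum; a zero-point-corrected energy holds the electronic energy and the zero-point energy of the harmonic vibrations. The oxazol-2-yl member's barrier stands at 39.4 kcal/mol and the dimethoxymethyl member's at 42.1 kcal/mol in electronic energy: the two lie 2.7 kcal/mol apart, and the oxazol-2-yl member has the lower barrier. The oxazol-2-yl member comes to a barrier of 38.8 kcal/mol in the zero-point-corrected energy, the dimethoxymethyl member to one of 41.4 kcal/mol, a gap of 2.6 kcal/mol with the oxazol-2-yl member as the lower. The change from electronic energy to the zero-point-corrected energy moves the oxazol-2-yl member's barrier by -0.6 kcal/mol and the dimethoxymethyl member's by -0.7 kcal/mol; the gap, the dimethoxymethyl member's barrier less the oxazol-2-yl member's, goes from +2.7 kcal/mol to +2.6 kcal/mol: a move of 0.1 kcal/mol. For the 98 pairs counted in this class, which 80 reactions make up, the same change of the kind of energy moves a barrier by 1.0 kcal/mol in the median and a pair's gap by 0.1 kcal/mol, sizes without sign; eight of ten gaps move by 0.2 kcal/mol or less; of the 60 pairs whose gap is called in electronic energy, the order in the zero-point-corrected energy is the same in 59, the reverse in none and too close to call in 1; this pair is among those counted. For a further pair of this class, carry the gap over from electronic energy to the zero-point-corrected energy unchanged and allow 0.2 kcal/mol, which covers eight cases of ten; the barriers themselves move at least twice as far: 1.0 kcal/mol in the median against 0.1 kcal/mol; none of these numbers says how accurate the harmonic treatment is. Here the gap moves by 0.1 kcal/mol, which is within the allowance of 0.2 kcal/mol; the order of the two holds, with the oxazol-2-yl member the lower in electronic energy as in the zero-point-corrected energy.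

How often such an estimate holds was counted on some computed cases of the class; for further cases it may hold less often.

Outside that comparison, on the same geometries, the more reliable ωB97M-V/def2-TZVP gives electronic barriers of 33.5 kcal/mol for the oxazol-2-yl member and 34.1 kcal/mol for the dimethoxymethyl member. By those values the two barriers are too close to rank. With zero-point energy, by the same corrections as above, they become 32.9 kcal/mol for the oxazol-2-yl member and 33.4 kcal/mol for the dimethoxymethyl member, so there the two barriers are too close to rank.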